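`CC(C)(C)O[C@:9]1(C)[CH:8]=[CH:4][CH2:1]1>>CC(C)(C)O/[C:9](C)=[CH:8]/[CH:4]=[CH2:1]`

`C[C@:9]1(OC(F)(F)F)[CH:8]=[CH:4][CH2:1]1>>C/[C:9](OC(F)(F)F)=[CH:8]\[CH:4]=[CH2:1]`

Taken from left to right as drawn, the one reaction is an electrocyclic ring opening of a cyclobutene and so is the other.

The tert-butoxy member and the trifluoromethoxy member start from the same core: a four-membered carbon ring with one double bond in it. Going round that ring in either member, C9 is joined to C8, C8 to C4, C4 to C1, and C1 closes back onto C9. C8-C4 is the ring's double bond, C1 is a ring methylene, and C9 carries a methyl group and an oxygen substituent. On the right-hand side of each member the ring is gone, and the same four carbons form an open chain running C9, C8, C4, C1. C9-C1 breaks. C9-C8 rises to a double bond, C4-C1 rises to a double bond, and C8-C4 drops to a single bond. The one group that differs between the members is that oxygen substituent: tert-butoxy in the tert-butoxy member, with three methyl groups on the carbon beyond the oxygen, and trifluoromethoxy in the trifluoromethoxy member, with three fluorine atoms there. On the left-hand side this group is bonded through its oxygen directly to C9, one end of the breaking bond C9-C1. On the right-hand side it is bonded to the same atom, now one end of the double bond C9-C8.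

The reaction energies compared are electronic ones, from the single level B3LYP-D3(BJ)/def2-SVP; two reaction energies within 1.0 kcal/mol of each other are too close to call; otherwise the more negative one is named as the lower; a reaction energy is, for both members, the difference between the reactant and the product, each at its lowest located minimum, left-hand side subtracted from right-hand side; in the solvent model no structure is relaxed again: reactants and products stand as optimised in the gas phase.

In the gas phase the reaction energy of the tert-butoxy member is -17.7 kcal/mol and that of the trifluoromethoxy member -11.5 kcal/mol: a difference of 6.2 kcal/mol, and the tert-butoxy member lies lower.

Taken in a conductor-like polarizable continuum model of acetonitrile, the reaction energy is -18.7 kcal/mol in the tert-butoxy member's case and -11.6 kcal/mol in the trifluoromethoxy member's: the tert-butoxy member is lower in reaction energy by 7.1 kcal/mol.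

On paper, the trifluoromethoxy member's reaction forwards and the tert-butoxy member's backwards add up to an exchange, whose energy is the trifluoromethoxy member's reaction energy less the tert-butoxy member's.

The shifts from the gas phase to the conductor-like model of acetonitrile are -1.0 kcal/mol (the tert-butoxy member) and -0.1 kcal/mol (the trifluoromethoxy member); the difference reads +6.2 kcal/mol in the gas phase and +7.1 kcal/mol in the conductor-like model of acetonitrile and so changes by 0.9 kcal/mol.

In this class, where 177 pairs of 120 reactions are counted, one reaction energy shifts by 0.6 kcal/mol and a pair's difference by 0.3 kcal/mol (median sizes); in eight pairs out of ten the difference changes by 0.7 kcal/mol at most; ranking is possible in the gas phase for 114 pairs: in the conductor-like model of acetonitrile the ranking comes out the same in 107, opposite in none, too close to call in 7; this pair was itself counted.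

In the case of one more pair from this class, no correction is applied: the difference in the gas phase is taken over in the conductor-like model of acetonitrile, and eight times out of ten that misses by 0.7 kcal/mol or less; of the 114 ranked pairs the ranking survives in 107; single reaction energies are shifted at least twice as much, 0.6 kcal/mol against 0.3 kcal/mol in the median; the 0.7 kcal/mol reflects how the differences scatter, not how accurate the continuum model is.

Held against that rule, this pair's difference changes by 0.9 kcal/mol, outside the rule's 0.7 kcal/mol; the tert-butoxy member stays the lower member, in the gas phase and in the conductor-like model of acetonitrile.

How often such an estimate holds was counted on some computed cases of the class; for further cases it may hold less often.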